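A: Start from the drawing, `C[CH-:4]/[NH+:9]=[CH:3]\[CH3:1]`. C4 carries a formal negative charge, a methyl group and one hydrogen. N9 next to it is formally positive and is drawn with a double bond to C3. C3 bears the methyl carbon C1, and H1 is one of the hydrogens on C1.

B: And the product?

A: It is `[CH2:1]=[CH:3][NH:9][CH2:4]C`, with every formal charge gone. C1-H1 breaks and C4-H1 forms. C3-C1 rises to a double bond, N9-C3 drops to a single bond, and nitrogen ends up neutral.

B: What would one make of that from the structures alone?

A: The forecaster reasoned that a bare carbanion is a very strong base. It reasoned that the neighbouring positive nitrogen unit acidifies the hydrogens on the methyl carbon, so that the charge should need hardly any reorganisation. The methyl group on the carbanion was thought to make the reactant slightly less stable. A small barrier was therefore expected.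

B: What about the geometry at the saddle point?

A: The forecaster argued that a step wiping out both charges should release much energy, so the transition state should come early. The breaking bond was expected to be only moderately stretched and the forming bond to be still long. In bond order the forecaster judged that the breaking bond would have lost more than the forming bond had gained.

B: Then the lengths. Where does H1 sit?

A: In the optimised saddle point C1-H1 at the transition state, 1.38 Å, is shorter than C4-H1, 1.60 Å.

B: How do the two distances fare against the estimate?

A: For the forming bond, the blind forecast of 1.42 Å for C4-H1 at the transition state came out 0.18 Å too short. The forecast of 1.32 Å for C1-H1 came out 0.06 Å too short, which counts as a hit.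

B: Before any bond order, which definition applies?

A: Throughout, by bond order is meant the Wiberg bond order in the IAO basis, by charge the IAO charge, at B3LYP-D3(BJ)/def2-SVP. With that, C1-H1 has made 43% of its change in bond order at the transition state, and C4-H1 has made 41% of its change in bond order.

B: Is there a sequence along the path?

A: The calculation finds that along the path C1-H1 and C4-H1 change together. On the matter of which bond has come further, the blind forecast that C1-H1 would be further along than C4-H1 at the transition state stays open: the calculation does not settle it.

B: Now the height. Which convention?

A: Here barriers are counted from the minimum at the reactant end of the path; unless something else is named they are given in electronic energy, in the gas phase, at ωB97M-V/def2-TZVP//B3LYP-D3(BJ)/def2-SVP. The climb to the saddle point is a barrier in electronic energy above the minimum at the reactant end of the path at ωB97M-V/def2-TZVP//B3LYP-D3(BJ)/def2-SVP in the gas phase that comes to 20.7 kcal/mol.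

B: And the estimate of it?

A: As to the barrier, the blind forecast of 8.0 kcal/mol for the barrier in electronic energy above the minimum at the reactant end of the path at ωB97M-V/def2-TZVP//B3LYP-D3(BJ)/def2-SVP in the gas phase came out 12.7 kcal/mol too low.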